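You ask: how high is the barrier of this step, and what exactly does that number mean?

Start with the drawing: `[CH:3]#[N+:9][CH2-:6].COc1ccccc1C[C:8]#[CH:5]>>COc1ccccc1C[C:8]1=[CH:5][CH:3]=[N:9][CH2:6]1`. On the left, C3 carries one hydrogen and is triple-bonded to the positively charged N9. C6 is a methylene end on N9 and bears the negative charge. In the alkyne, C5 is the terminal carbon with its hydrogen. C8 carries a methylene group leading to a benzene ring, and that ring has a methoxy group on the neighbouring ring carbon. Two bonds form, C3-C5 and C6-C8. C5-C8 and C3-N9 are each triple on the left and drawn double on the right. The product holds a five-membered ring with one nitrogen in it.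

The step drawn here, read from left to right, is a 1,3-dipolar cycloaddition of a nitrile ylide to an alkyne.

From the structures alone, one would expect the ylide to be very reactive, with a high-lying occupied orbital on C6 and a small gap to the empty orbital of the alkyne. The forecaster reasoned that this should keep the barrier low. The forecaster also reasoned that the unactivated alkyne and the link from C6 to the substituted carbon C8 would cost a little. For the whole step, one would expect a strongly negative reaction energy. The forecaster argued that two new sigma bonds would replace one alkyne pi bond and the weak pi system of the ylide. It reasoned that the lost charge separation would add a large driving force.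

A number needs a convention, and ours is this: unless something else is named, an energy here is an electronic energy at ωB97M-V/def2-TZVP on geometries from B3LYP-D3(BJ)/def2-SVP in the gas phase and a barrier is counted from the separated molecules.

The saddle point stands at a barrier that comes to 9.1 kcal/mol above the separated molecules, in electronic energy at ωB97M-V/def2-TZVP//B3LYP-D3(BJ)/def2-SVP in the gas phase. The blind forecast of 7.0 kcal/mol for the barrier in electronic energy above the separated molecules at ωB97M-V/def2-TZVP//B3LYP-D3(BJ)/def2-SVP in the gas phase came out 2.1 kcal/mol too low.

Now the method changes and the structures stay: with the saddle point and the minima on both sides kept as optimised at B3LYP-D3(BJ)/def2-SVP, the barrier in electronic energy above the separated molecules in the gas phase comes to 6.1 kcal/mol at B3LYP-D3(BJ)/def2-SVP, 6.7 kcal/mol at M06-2X/6-31G(d), 9.0 kcal/mol at ωB97X-D/6-311+G(d,p), 10.3 kcal/mol at ωB97X-D/def2-TZVP and 9.1 kcal/mol at ωB97M-V/def2-TZVP.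

Each of those values can be set against the level that produced the geometries. Set against B3LYP-D3(BJ)/def2-SVP, M06-2X/6-31G(d)//B3LYP-D3(BJ)/def2-SVP moves the barrier, counted from the separated molecules, by 0.6 kcal/mol: the two values count as about the same; both barriers are in electronic energy in the gas phase. Next in the row, set against B3LYP-D3(BJ)/def2-SVP, ωB97X-D/6-311+G(d,p)//B3LYP-D3(BJ)/def2-SVP raises the barrier, counted from the separated molecules, by 2.9 kcal/mol; both barriers are in electronic energy in the gas phase. The third comparison is this one: set against B3LYP-D3(BJ)/def2-SVP, ωB97X-D/def2-TZVP//B3LYP-D3(BJ)/def2-SVP raises the barrier, counted from the separated molecules, by 4.2 kcal/mol; both barriers are in electronic energy in the gas phase.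

Now for where the step leads.

The path spans a reaction energy that comes to -92.4 kcal/mol between the minima at the two ends of the path, in electronic energy at ωB97M-V/def2-TZVP//B3LYP-D3(BJ)/def2-SVP in the gas phase. The geometry level gives a reaction energy that comes to -88.8 kcal/mol between the minima at the two ends of the path, in electronic energy at B3LYP-D3(BJ)/def2-SVP in the gas phase. The step also has a reaction energy that comes to -96.9 kcal/mol between the separate, relaxed molecules of the two sides, in electronic energy at ωB97M-V/def2-TZVP//B3LYP-D3(BJ)/def2-SVP in the gas phase. On the energy of the whole step, the blind forecast of -68.0 kcal/mol for the reaction energy in electronic energy between the separate, relaxed molecules of the two sides at ωB97M-V/def2-TZVP//B3LYP-D3(BJ)/def2-SVP in the gas phase came out 28.9 kcal/mol too high.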